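`[CH2:3]=[NH+:1][CH2-:5].COC(=O)O[CH:6]=[C:8](C)C`

The reacting atoms form a ring of five: C3, N1 and C5 on one partner, C6 and C8 on the other. Trust nothing here that the atoms themselves do not show, and read them one by one. The step as drawn is `[CH2:3]=[NH+:1][CH2-:5].COC(=O)O[CH:6]=[C:8](C)C>>COC(=O)O[C@@H:6]1[CH2:3][NH:1][CH2:5][C:8]1(C)C`. One partner, `[CH2:3]=[NH+:1][CH2-:5]`, has N1 in the middle, bearing one hydrogen, joined by a double bond to the methylene end C3 and by a single bond to the methylene end C5. The other partner, `COC(=O)O[CH:6]=[C:8](C)C`, has the double bond C6-C8: C6 bears one hydrogen and the methoxycarbonyloxy group, and C8 bears two methyl groups. The step drawn here, read from left to right, is a 1,3-dipolar cycloaddition of an azomethine ylide to an alkene. The product, `COC(=O)O[C@@H:6]1[CH2:3][NH:1][CH2:5][C:8]1(C)C`, is a saturated ring of five atoms, with N1 keeping its hydrogen, C6 bearing the methoxycarbonyloxy group, and C8 bearing both methyl groups between C5 and C6. Setting the two sides against each other, two bonds form, C3-C6 and C5-C8. C3-N1 drops to a single bond, and C6-C8 drops to a single bond. The path followed is the exo one, with the methoxycarbonyloxy group as the reference.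

A sceptic asks for terms before numbers. What follows is electronic energy at B3LYP-D3(BJ)/def2-SVP in the gas phase, with each barrier counted from the complex of the two partners, wherever nothing else is named. Bond orders are Wiberg bond orders in the IAO basis and charges are IAO charges.

Take the pairs that must bond, C3 with C6 and C5 with C8. How far apart are they near the start of the stretch in which the bonds change? At 2% of the stretch of the path in which the bonds change, the electronic energy at B3LYP-D3(BJ)/def2-SVP in the gas phase is 6.3 kcal/mol above the complex of the two partners, with C3-C6 at 2.86 Å (bond order 0.05), C5-C8 at 2.90 Å (0.05).

C3-C6 and C5-C8 are the bonds to watch on the way to the saddle point. Where does the transition state lie? The transition state comes at 38% of the stretch of the path in which the bonds change. And how high does it stand? The climb comes out as a barrier that comes to 10.0 kcal/mol in electronic energy above the complex of the two partners at B3LYP-D3(BJ)/def2-SVP in the gas phase, and beside it stands a barrier that comes to 9.6 kcal/mol in electronic energy above the complex of the two partners at ωB97M-V/def2-TZVP//B3LYP-D3(BJ)/def2-SVP in the gas phase. How far have the bond changes come there? Judged by how far the bond changes have come at the transition state, 25% on average (under 40% early, over 60% late), the transition state is early; the per cent of the stretch says where it lies on the way, which is another measure. Which of C3-C6 and C5-C8 has come further at that saddle point? At the transition state, C5-C8 and C3-C6 are about equally far along. And along the whole path, do C3-C6 and C5-C8 change together or one after the other? Along the path C5-C8 and C3-C6 change together. The path has a single stage.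

C3-C6 and C5-C8 remain to be checked on the far side of the saddle point. What have they become near the close of the stretch? At 99% of the stretch of the path in which the bonds change, the electronic energy at B3LYP-D3(BJ)/def2-SVP in the gas phase is 44.0 kcal/mol below the complex of the two partners, with C3-C6 at 1.71 Å (bond order 0.91), C5-C8 at 1.67 Å (0.92). One reminder: the path goes on beyond the point at 99% of that stretch: the energy there is still 10.1 kcal/mol above the minimum at the product end of the path. The whole path carries a reaction energy that comes to -54.1 kcal/mol in electronic energy between the minima at the two ends of the path at B3LYP-D3(BJ)/def2-SVP in the gas phase. For steps of this kind the more reliable ωB97M-V/def2-TZVP puts the reaction energy about 9 kcal/mol lower than B3LYP-D3(BJ)/def2-SVP does, which would make it about -63 kcal/mol for this step.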